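Question: starting from the structures in `CC(C)/[CH:1]=[S+:7]/[O-:8].FC[C:4]#[CH:2]>>CC(C)[C@@H:1]1[S:7][O:8][C:4](CF)=[CH:2]1`, name the bonds that change and trace the step along its path from the reactant end to the product end.

Answer: at the reactant end every bond stands as drawn on the left. One partner is `CC(C)/[CH:1]=[S+:7]/[O-:8]`: C1 carries a hydrogen and the isopropyl group and is double-bonded to S7, S7 bears the formal positive charge, and O8, singly bonded to S7, bears the formal negative charge. The other partner is `FC[C:4]#[CH:2]`: a triple bond joins C4 and C2, C2 carries the terminal hydrogen, and C4 carries the fluoromethyl group. As drawn, from left to right, this step is a 1,3-dipolar cycloaddition of a sulfine (a thiocarbonyl oxide) to an alkyne. This sulfine has two forms, and this step starts from the one with the larger group on carbon across from the oxygen; its barrier and reaction energy count from that form alone.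

The drawn product is `CC(C)[C@@H:1]1[S:7][O:8][C:4](CF)=[CH:2]1`. Every atom of both partners is found in it, so the step is a pure addition. Read against the left side, two bonds form, C1-C2 and O8-C4. The product holds a ring of five atoms: C1, S7, O8, C4 and C2. C1-S7 drops to a single bond. C2-C4 is triple on the left and double on the right. The ring places the fluoromethyl group on the carbon bonded to O8 and the isopropyl group on the carbon bonded to S7. The hydrogen on C1 stays on C1, and the hydrogen on C2 stays on C2. C1 ends up with four different substituents. The formal charges on S7 and O8 are gone, and the drawing shows neutral atoms there.

Two matters are open: the place of the transition state and the order of the new bonds. The measures of progress for C1-C2 and O8-C4 are length and bond order, and by bond order is meant the Wiberg bond order in the IAO basis. Energies are given in electronic energy at B3LYP-D3(BJ)/def2-SVP in the gas phase and a barrier is counted from the complex of the two partners, unless something else is named.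

The two distances to read are C1-C2 and O8-C4: at 3% of the stretch of the path in which the bonds change, the electronic energy at B3LYP-D3(BJ)/def2-SVP in the gas phase is 7.5 kcal/mol above the complex of the two partners, with C1-C2 at 2.56 Å (bond order 0.08), O8-C4 at 2.59 Å (0.06).

Where does the transition state lie? The transition state comes at 36% of the stretch of the path in which the bonds change. The calculation gives this saddle point a 14.4 kcal/mol barrier at B3LYP-D3(BJ)/def2-SVP in the gas phase, in electronic energy, above the complex of the two partners. Beside that value stands a 22.2 kcal/mol barrier at ωB97M-V/def2-TZVP//B3LYP-D3(BJ)/def2-SVP in the gas phase, in electronic energy, above the complex of the two partners.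

How far have the forming bonds come there? At the transition state the two forming bonds stand, on average, at 30% of their change in bond order; under 40% counts as early and over 60% as late, so it is early; the per cent of the stretch measures something else, the place on the way. Which of C1-C2 and O8-C4 has come further at that point? At the transition state, C1-C2 is further along than O8-C4.

Do the two new bonds change together or one after the other? Along the path O8-C4 lags behind C1-C2. In figures, C1-C2 reaches half of its change at 43% of the stretch of the path in which the bonds change, and O8-C4 reaches half of its change at 59% of that stretch. The path runs in one stage.

Now C1-C2 and O8-C4 once more: at 49% of the stretch of the path in which the bonds change, the electronic energy at B3LYP-D3(BJ)/def2-SVP in the gas phase is 11.2 kcal/mol above the complex of the two partners, with C1-C2 at 1.94 Å (bond order 0.62), O8-C4 at 2.14 Å (0.40).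

From the point at 49% of that stretch the energy has 73.3 kcal/mol yet to fall to the minimum at the product end of the path. The whole step comes to a reaction energy of -62.1 kcal/mol at B3LYP-D3(BJ)/def2-SVP in the gas phase, in electronic energy, between the minima at the two ends of the path. Oxidised sulfur needs a larger basis than def2-SVP. B3LYP-D3(BJ)/def2-SVP puts this step's reaction energy too low: on the same geometries ωB97M-V/def2-TZVP gives -51.5 kcal/mol.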